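Two bonds break in `CC(=O)[C@H]1[C@H](N(C)C)[C@@H:3]2[C:9](=O)[O:7][C@H:6]1[CH:1]=[CH:4]2>>O=[C:9]=[O:7].CC(=O)[C@H]1[C@H](N(C)C)[CH:3]=[CH:4][CH:1]=[CH:6]1`: C3-C9 and C6-O7. The reactant is built on a ring of six carbon atoms. C3, C4, C1 and C6 stand in a row in that ring, and two unlabelled carbons complete it. C1 and C4 are joined by a double bond and bear one hydrogen each. C3 and C6 are also linked across the ring by an ester unit: C3 is bonded to the carbonyl carbon C9, C9 to the oxygen O7, and O7 to C6. C3 and C6 each carry one hydrogen. Next to C3 stands the unlabelled ring carbon with a dimethylamino group. Next to C6 stands the unlabelled ring carbon with an acetyl group. These two substituted carbons are bonded to each other, and each bears one hydrogen. C9 and its two oxygens depart as carbon dioxide, in which O7-C9 rises to a double bond. In the carbon ring, C3-C4 rises to a double bond, C1-C6 rises to a double bond, and C4-C1 drops to a single bond. C3 and C6 are now alkene carbons, each bearing one hydrogen. We have computed 34 reactions of this reaction's class ourselves and counted them into a card (a summary in numbers, counted over reactions of one class); as drawn, each of them is a retro-Diels-Alder loss of carbon dioxide from the bicyclic adduct of a 2-pyrone and an alkene; all of them start from the adduct of 2-pyrone and an (E)-1,2-disubstituted alkene. Measured from the minimum at the reactant end of the path, every barrier here is an electronic energy at ωB97M-V/def2-TZVP//B3LYP-D3(BJ)/def2-SVP in the gas phase. 39.5 kcal/mol is the card's median barrier, and 38.1 kcal/mol to 40.4 kcal/mol holds eight of ten of its barriers. Tried on its own members, each left out in turn, the median of the others misses the calculated barrier by 0.8 kcal/mol on the mean; 94% of these estimates lie within two kcal/mol. Estimated from the other members alone, this reaction's barrier is 39.5 kcal/mol. Computed for this reaction itself, the barrier is 39.0 kcal/mol. The range of eight in ten of the card's barriers has this one inside it. The estimate came out 0.5 kcal/mol too high, a miss smaller than the card's mean error of 0.8 kcal/mol. At the saddle point, for C3-C9 the card's middle eight tenths run from 1.77 Å to 1.81 Å, the card's estimate is 1.79 Å, the calculated length 1.78 Å; for C6-O7 the card's middle eight tenths run from 2.15 Å to 2.21 Å, the card's estimate is 2.18 Å, the calculated length 2.19 Å.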